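When an aryloxide oxygen and a benzylic carbon bearing bromine share a transition state, how much bond does that carbon hold to each of them?

We put the step on the board: `O1C(C)(C)C=Cc2[c:3]([O-:7])ccc([C@H]3Cc4c(OC3)cc(OC)c(c4OC)CC=C(C)C)c21.c1cc(ccc1F)[CH2:6][Br:8]>>c1(ccc(cc1)F)[CH2:6][O:7][c:3]1c2c(OC(C)(C)C=C2)c([C@H]2Cc3c(c(c(OC)cc3OC2)CC=C(C)C)OC)cc1.[Br-:8]`. As drawn, the step is an SN2 attack on an alkyl halide by an aryloxide.

On the left, O7 carries the formal negative charge and is bonded to C3, a carbon of a benzene ring. The ring carbon next to C3 is a fusion atom of a six-membered ring that holds one oxygen and a carbon-carbon double bond. C6 is a methylene carbon bonded to Br8 and to a benzene ring with fluorine para to C6. One bond has to form, O7-C6, and one has to break, C6-Br8. On the right, the formal negative charge stands on Br8.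

We set the pictures side by side. In the reactant we have C6-Br8 measuring 1.97 Å in the path's first minimum. What do the two bonds look like at the saddle point? The computed structure shows lengths of 2.08 Å for O7-C6 and 2.45 Å for C6-Br8 in the transition structure. In the product we find an O7-C6 separation of 1.45 Å at the product end of the path.

Now for our opening question. Bond orders (Wiberg) and charges stem from GFN2-xTB. The transition state has O7-C6 with a bond order of 0.29 at the saddle point and C6-Br8 with a bond order of 0.48. At the other bond of O7 we find C3-O7 with a bond order of 1.32.

Which partner gives electrons here? The substrate has given up charge at the transition state, and the fluorobenzyl bromide has taken up charge at the transition state.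

How high is the step, then? Both energies and geometries were taken from OrbMol v2 (a neural network potential). Barriers count from the complex of the two partners, as gas-phase electronic energy, save where noted. For this step the calculation yields a 12.5 kcal/mol barrier. A single initial conformer lies behind the barrier. The potential mimics ωB97M-V in def2-TZVPD.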